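I start with what is drawn. The 2-chlorophenyl member is `Clc1ccccc1[N:5]=[N+:7]=[N-:4].C[C:1]#[C:6]c1ccoc1>>C[c:1]1[n:4][n:7][n:5](-c2ccccc2Cl)[c:6]1-c1ccoc1`. The 4-chlorophenyl member is `Clc1ccc([N:5]=[N+:7]=[N-:4])cc1.C[C:1]#[C:6]c1ccoc1>>C[c:1]1[n:4][n:7][n:5](-c2ccc(Cl)cc2)[c:6]1-c1ccoc1`. Each has an aryl azide and the same alkyne. N5 is the azide nitrogen bonded to the aryl ring, N7 is the central nitrogen, and N4 is the terminal one. C1 and C6 are the two ends of the triple bond. C1 carries a methyl group. C6 carries a furan ring. Two bonds form: N5-C6 and N4-C1. I read the product off the drawing: a triazole with the aryl ring on N5 and the furan ring on the neighbouring C6.

What is changed? One chlorine changes its place on the aryl ring. It stands on no atom that gains a bond. I take the ring carbon bonded to N5 as my anchor. In the 2-chlorophenyl member the chlorine sits on the ring carbon right beside that anchor, ortho to N5. In the 4-chlorophenyl member it sits across the ring, para to N5. Nothing else differs.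

What would the structures lead one to expect? The forecaster reasoned that the electronic pull of the chlorine would be mild in either position. It judged that these effects would roughly cancel. The forecaster expected the difference to lie at N5. The aryl ring on N5 would need room beside the furan ring arriving at C6. A para chlorine should leave that ring free to rotate. An ortho chlorine would either point at the forming ring and the furan ring or force the aryl ring into a poorer orientation. The forecaster concluded that the 2-chlorophenyl transition state would carry a penalty that its reactant would escape. It expected the 4-chlorophenyl azide to have the lower barrier, and it guessed a definite gap.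

For the barriers, unless something else is named, barriers are counted from the separated molecules and given in electronic energy, in the gas phase, at ωB97M-V/def2-TZVP//B3LYP-D3(BJ)/def2-SVP. The blind forecast that the 4-chlorophenyl member would have the lower barrier does not hold: the barrier in electronic energy above the separated molecules at ωB97M-V/def2-TZVP//B3LYP-D3(BJ)/def2-SVP in the gas phase for the 4-chlorophenyl member, 19.8 kcal/mol, is higher than that for the 2-chlorophenyl member, 18.1 kcal/mol. On the size of the gap, the blind forecast of 1.5 kcal/mol for the gap by which the 4-chlorophenyl member would lie below the other, both barriers taken in electronic energy above the separated molecules at ωB97M-V/def2-TZVP//B3LYP-D3(BJ)/def2-SVP in the gas phase, came out 3.2 kcal/mol too large. Set member against member, the barrier in electronic energy above the separated molecules at ωB97M-V/def2-TZVP//B3LYP-D3(BJ)/def2-SVP in the gas phase of the 2-chlorophenyl member lies 1.7 kcal/mol below that of the 4-chlorophenyl member.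

Now I go inside the two transition states. The chlorine sits on the ring at N5. The bond to ask about is N5-C6. Then I ask about N4-C1, at the other end of the azide. I also want the charges on the four atoms that gain bonds: N5, N4, C6 and C1. For bonds and atoms alike, the charges are IAO charges and the bond orders are of Wiberg's kind, in the IAO basis, at B3LYP-D3(BJ)/def2-SVP. How far has each bond come in each member, and what charge sits on each atom? The two members are about the same in the share of its change in bond order that N5-C6 has made, the share of its change in bond order that N4-C1 has made, the charge on N5, the charge on N4, the charge on C6 and the charge on C1, all at the transition state. Where on the path does each saddle point stand? The transition state is early in both members.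

Then I go to the end of the step. Each path ends at its triazole, with N5-C6 and N4-C1 in place. The reaction energy in electronic energy between the separate, relaxed molecules of the two sides at ωB97M-V/def2-TZVP//B3LYP-D3(BJ)/def2-SVP in the gas phase for the 2-chlorophenyl member, -72.8 kcal/mol, is lower than that for the 4-chlorophenyl member, -70.2 kcal/mol. One further pair of barriers is left to read. The barrier in electronic energy above the separated molecules at B3LYP-D3(BJ)/def2-SVP in the gas phase for the 2-chlorophenyl member, 12.7 kcal/mol, is lower than that for the 4-chlorophenyl member, 13.8 kcal/mol.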